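`COc1cccc2s[c:8]([C@@H:2]3[CH2:7][C:3]([CH3:1])([CH3:4])[N:6]([CH2:10][C@H](O)COc4cccc5[nH]ccc45)[CH2:5][CH2:9]3)cc12`

The molecule holds a piperidine ring, a benzothiophene and an indole. C2 of the piperidine bonds directly to C8 of the benzothiophene, whose benzene ring carries a methoxy group. N6 of the piperidine bears a chain, starting at C10, with a hydroxyl group along it, and an ether oxygen at its far end joins the chain to the benzene ring of the indole. C3 carries the methyl groups C1 and C4.

`COc1cccc2s[c:8]([C@@H:2]3[CH2:7][C:3]([CH3:1])([CH3:4])[N:6]([CH2:10][C@H](O)COc4cccc5[nH]ccc45)[CH2:5][CH2:9]3)cc12`

The moving part is the piperidine ring, read in order as C9-C5-N6-C3-C7-C2, and the benzothiophene and the indole ride along on it. No bond forms or breaks: this is a piperidine ring moving out of its chair. The motion is forecast from the drawing first, and the calculation follows. OrbMol v2 (a neural network potential) gave both energies and geometries. In the chair, C10 on N6 is equatorial, C4 on C3 is equatorial, C1 on C3 is axial and C8 on C2 is equatorial. A chair with an axial group need not be the lower of the ring's two chairs.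

The forecaster began from the crest that any saturated ring of this kind must cross, where several torsions eclipse at once, and took the cost for the parent ring as the yardstick. Nitrogen at N6 seemed to help a little, as the torsions around it were softer and eclipsing about the N6-C5 bond came cheap. The quaternary centre C3 was judged to pull both ways: the axial methyl C1 pressed against the axial hydrogens on C2 and C5 and C10 was squeezed between C4 and C1, which strained the chair and trimmed the climb, yet flattening at C3 pushed C1, C4 and C10 towards eclipsing across the C3-N6 bond and gave part of the saving back. The forecaster placed the flattest torsions of the crest away from C3, along the C2-C9-C5 side, with the benzothiophene on C8 staying pseudo-equatorial and adding little. The hydroxyl on the side chain was thought to keep a hydrogen bond to N6 along the path at a trifling cost, and the indole ether was treated as a spectator. The forecast therefore settled a little below the parent value.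

Barriers count from the first minimum, as gas-phase electronic energy, unless noted. The calculation located a saddle point 11.7 kcal/mol above the start in electronic energy and gave a barrier of 12.4 kcal/mol in free energy at 298 K, low modes after Grimme. The path began from one initial conformer. The guess for the barrier in electronic energy, 10.0 kcal/mol, came out 1.7 kcal/mol too low. The potential aims to copy ωB97M-V in def2-TZVPD. The ring starts as a chair and ends as a boat-like form. The end lies at 0.2 kcal/mol in electronic energy against the start, which counts as level. In free energy at 298 K the end lies at 2.4 kcal/mol against the start. In the chair the total pucker of the ring is 0.56 Å, at the top of the barrier 0.57 Å, in the boat-like form 0.76 Å. At the top of the barrier the angle sum at N6 comes to 342°; it is about 340° in the chair and about 345° in the boat-like form. This is the first leg of a ring inversion; the way on to the other chair was not computed.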